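How does this ring come open, and what does the step cost: `CN(C)C(=O)[C:1]1=[N:3][C@H:2](C)[CH2:7]1>>CN(C)C(=O)[C:1](=[CH2:7])/[N:3]=[CH:2]\C`?

Start with the bonds. C7-C2 breaks, and it is the one bond that breaks; no new bond forms between atoms that were apart. C7-C1 rises to a double bond, N3-C2 rises to a double bond, and C1-N3 drops to a single bond. Every bond of the ring is involved, then, although a single link is cut.

Now look at what sits on those atoms. C1 carries the dimethylamide group, C2 carries a methyl group and a hydrogen, and C7 is a methylene carbon. In the product, C7 is the methylene end of a double bond on C1, and N3 joins C1 to C2.

As drawn, from left to right, this step is a four-electron ring opening of a 1-azetine.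

There are several things to ask of the calculation. How long is C7-C2 at the saddle point, and how far has it gone toward breaking? Where do the other three bonds stand at that point? Does charge gather on either end of the breaking bond? Is there an intermediate on the way, or one saddle point between the two ends? And how high is that saddle point?

Take the geometry and the bonding in turn. By bond order is meant the Wiberg bond order in the IAO basis, by charge the IAO charge, at B3LYP-D3(BJ)/def2-SVP. The optimised reactant has C7-C2 at 1.56 Å at the reactant end of the path. The saddle point, a structure with a single imaginary frequency of 653i cm-1, has C7-C2 at 2.16 Å at the transition state. The breaking bond there is C7-C2 with a bond order of 0.54, and C7-C2 has covered 46% of the way to its product bond order. Beside it stand C7-C1 with a bond order of 1.34, N3-C2 with a bond order of 1.35 and C1-N3 with a bond order of 1.50.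

Next come the two ends of the breaking bond. The methylene end carries -0.28 e on C7 at the reactant end of the path and -0.33 e on C7 at the transition state. The carbon with the methyl group carries 0.03 e on C2 at the reactant end of the path and 0.07 e on C2 at the transition state.

As for the place of this structure between the two ends, the saddle point is central, and along the path the bonds change in one stage.

That leaves the energy. The level is ωB97M-V/def2-TZVP//B3LYP-D3(BJ)/def2-SVP in the gas phase and the energies are given in free energy (harmonic, 1 M), unless something else is named; a barrier is counted from the minimum at the reactant end of the path. The climb comes out as a barrier of 39.3 kcal/mol in free energy (harmonic, 1 M) above the minimum at the reactant end of the path at ωB97M-V/def2-TZVP//B3LYP-D3(BJ)/def2-SVP in the gas phase. The step ends with a reaction energy of -4.2 kcal/mol in free energy (harmonic, 1 M) between the minima at the two ends of the path at ωB97M-V/def2-TZVP//B3LYP-D3(BJ)/def2-SVP in the gas phase.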